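`C[C@H:6]1[C:9](=[O:3])[CH2:4][CH:1]=[C:7]1C1CC1`

I start with what is drawn. The ring has five atoms. C9 is the carbonyl carbon, with O3 on it. On one side of C9 sits C6, which carries a methyl group and one hydrogen. On the other side sits C4, a plain methylene. C4 is joined to C1, and C1 bears one hydrogen. C1 is double bonded to C7. C7 carries a cyclopropyl group and closes the ring back to C6. So the methyl stands next to the carbonyl, and the cyclopropyl stands on the double-bond carbon that is joined to C6.

Here is the step: `C[C@H:6]1[C:9](=[O:3])[CH2:4][CH:1]=[C:7]1C1CC1>>C/[CH:6]=[C:7](\C1CC1)[CH:1]=[CH2:4].[C-:9]#[O+:3]`.

As drawn, from left to right, this step is a cheletropic loss of carbon monoxide from a cyclic ketone to a diene.

Now I read off what must change. C6-C9 breaks. C4-C9 breaks. That leaves C9 with O3 alone, C9-O3 rises to a triple bond, and the pair departs as carbon monoxide. C6-C7 rises to a double bond. C1-C4 rises to a double bond. C7-C1 drops to a single bond. So the open chain runs from C4 as a methylene end, then C1, then C7 with its cyclopropyl group, then C6 with its methyl. No bond of the cyclopropyl group is on the list. I commit to that reading.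

What should happen? I take the forecaster's reasoning next. The forecaster reasoned that the electrons of the double bond between C1 and C7 would shift outward into the two new double bonds. It argued that this pericyclic fragmentation could run through a single transition state with no intermediate. So the path should have one stage. The forecaster thought the step should be demanding because two ring bonds would have to be given up before the new bonds were complete. It assumed that the conjugation of the diene would offer scant help. The forecaster judged the barrier from those two points and named a figure.

Then the sequence. The forecaster reasoned that the methyl on C6 should let that carbon carry partial radical or cationic character as its bond stretches. It thought the cyclopropyl group on C7 would conjugate with the emerging diene. The forecaster concluded that C6-C9 should break ahead of C4-C9. It also expected both bonds to be stretched at the transition state, and that transition state should sit near the middle of the path.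

Now the path, from the reactant end. Barriers are counted from the minimum at the reactant end of the path; unless something else is named they are given in electronic energy, in the gas phase, at B3LYP-D3(BJ)/def2-SVP. The bond orders are of Wiberg's kind, in the IAO basis. I watch the two bonds on C9. What do C6-C9 and C4-C9 look like on the climb? At 27% of the stretch of the path in which the bonds change the electronic energy at B3LYP-D3(BJ)/def2-SVP in the gas phase is 39.7 kcal/mol above the minimum at the reactant end of the path, with C6-C9 at 1.82 Å (bond order 0.74), C4-C9 at 1.86 Å (0.74).

I go on to the summit. How high is it? The calculation gives a 52.7 kcal/mol barrier in electronic energy above the minimum at the reactant end of the path at B3LYP-D3(BJ)/def2-SVP in the gas phase. Beside it stands a 55.8 kcal/mol barrier in electronic energy above the minimum at the reactant end of the path at ωB97M-V/def2-TZVP//B3LYP-D3(BJ)/def2-SVP in the gas phase. The blind forecast of 45.0 kcal/mol for the barrier in electronic energy above the minimum at the reactant end of the path at B3LYP-D3(BJ)/def2-SVP in the gas phase lies 7.7 kcal/mol under the calculated value.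

That settles the height. Where does the summit lie? The transition state lies at 51% of the stretch of the path in which the bonds change. For its place on the path, the blind forecast that the transition state would be central holds: judged by how far the bond changes have come, the transition state is central.

I turn to the two breaking bonds. Do they go one after the other? C6-C9 reaches half of its change at 47% of the stretch of the path in which the bonds change, and C4-C9 reaches half of its change at 45% of that stretch. C4-C9 and C6-C9 are about equally far along at the transition state. Regarding the sequence, the blind forecast that C6-C9 would change before C4-C9 along the path does not hold: along the path C4-C9 and C6-C9 change together. The forecast that the path would run in one stage holds: the path has a single stage.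

I look once more at the molecule, now at the saddle point. At 51% of the stretch of the path in which the bonds change the electronic energy at B3LYP-D3(BJ)/def2-SVP in the gas phase is 52.7 kcal/mol above the minimum at the reactant end of the path, with C6-C9 at 2.09 Å (bond order 0.41), C4-C9 at 2.15 Å (0.39).

At 51% of that stretch the path is not yet at its end: the energy there lies 23.3 kcal/mol above the minimum at the product end of the path. The step has a reaction energy in electronic energy between the minima at the two ends of the path at B3LYP-D3(BJ)/def2-SVP in the gas phase that comes to 29.4 kcal/mol.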